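Notes to self, on the ketene and propyne ring closure.

Start with what is drawn: `COC(OC)[C:6](=[O:5])[CH:7]=[C:9]=[O:10]` and `C[C:4]#[CH:8]`. In the first molecule, C6 carries the acyl oxygen O5 and the dimethoxymethyl group. C7, with its one hydrogen, links C6 to the ketene carbon C9, and C9 carries O10. In the second molecule, C4 carries the methyl group and C8 is the terminal carbon with its hydrogen. The stretch O5, C6, C7, C9 has two open ends, O5 and C9, and the triple bond offers two different carbons to them. That gives a fork with two ways of joining the same atoms.

One way is the substituted carbon at acyl oxygen path, `COC(OC)[C:6](=[O:5])[CH:7]=[C:9]=[O:10].C[C:4]#[CH:8]>>COC(OC)[c:6]1[o:5][c:4](C)[cH:8][c:9](=[O:10])[cH:7]1`: O5-C4 forms and C9-C8 forms, giving `COC(OC)c1cc(=O)cc(C)o1`. The methyl-bearing carbon ends up on the ring oxygen there. The other way is the substituted carbon at ketene carbon path, `COC(OC)[C:6](=[O:5])[CH:7]=[C:9]=[O:10].C[C:4]#[CH:8]>>COC(OC)[c:6]1[o:5][cH:8][c:4](C)[c:9](=[O:10])[cH:7]1`: O5-C8 forms and C9-C4 forms, giving `COC(OC)[c:6]1[cH:7][c:9](=[O:10])[c:4](C)[cH:8][o:5]1`. The methyl-bearing carbon ends up on C9 there. Each product is a six-membered ring with one ring oxygen. The rest of the bookkeeping belongs to both paths: in the drawn products O5-C6 drops to a single bond, C6-C7 rises to a double bond, C7-C9 drops to a single bond, and C4-C8 drops from a triple to a double bond.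

From the structures one would expect a polarised ring closure. The forecaster reasoned that C9 would be the electrophilic end of the four-atom stretch and O5 the nucleophilic end. It reasoned that the methyl group would push electron density mainly onto C8 and that C4 would carry a developing positive charge more readily. The forecaster argued that C8 should attack C9 and that O5 should close on C4. The forecaster thought that a methyl group on C4 next to C9 would cost repulsion and that the oxygen end would tolerate it easily. The forecaster expected that the substituted carbon at acyl oxygen path would have the lower barrier. The forecaster thought that the gap would be clear but not huge because a methyl group would be only a small donor and a small substituent.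

Energies are given in electronic energy at ωB97M-V/def2-TZVP//B3LYP-D3(BJ)/def2-SVP in the gas phase, unless something else is named, and a barrier is counted from the separated molecules. The blind forecast that the substituted carbon at acyl oxygen path would have the lower barrier holds: the barrier in electronic energy above the separated molecules at ωB97M-V/def2-TZVP//B3LYP-D3(BJ)/def2-SVP in the gas phase on the substituted carbon at acyl oxygen path, 20.9 kcal/mol, is lower than that on the substituted carbon at ketene carbon path, 25.5 kcal/mol. For the size of the gap, the blind forecast of 4.0 kcal/mol for the gap by which the substituted carbon at acyl oxygen path would lie below the other, both barriers taken in electronic energy above the separated molecules at ωB97M-V/def2-TZVP//B3LYP-D3(BJ)/def2-SVP in the gas phase, came out 0.6 kcal/mol too small, which counts as a hit. Side by side, the barrier in electronic energy above the separated molecules at ωB97M-V/def2-TZVP//B3LYP-D3(BJ)/def2-SVP in the gas phase of the substituted carbon at ketene carbon path lies 4.6 kcal/mol above that of the substituted carbon at acyl oxygen path. The substituted carbon at acyl oxygen path is favoured over the substituted carbon at ketene carbon path, of the paths computed.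

Now the saddle points themselves, and what the two of them look like. The charges are IAO charges and the bond orders are of Wiberg's kind, in the IAO basis, at B3LYP-D3(BJ)/def2-SVP. One optimised structure has lengths of 2.30 Å for O5-C4 and 2.02 Å for C9-C8 at the transition state of the substituted carbon at acyl oxygen path. Within that structure, at the transition state of the substituted carbon at acyl oxygen path, C9-C8 is further along than O5-C4. The other optimised structure has lengths of 2.17 Å for O5-C8 and 2.12 Å for C9-C4 at the transition state of the substituted carbon at ketene carbon path. As for the position along the path, the transition state is early in both paths.

Charges next, taking O5 and C9, the two ends of the four-atom stretch, one at a time. At the oxygen end, the charge on O5 at the transition state of the substituted carbon at acyl oxygen path, -0.46 e, is more negative than that at the transition state of the substituted carbon at ketene carbon path, -0.42 e. At the ketene end, the charge on C9 at the transition state of the substituted carbon at acyl oxygen path, 0.43 e, and that at the transition state of the substituted carbon at ketene carbon path, 0.43 e, are about the same. Then the two carbons of the triple bond, where the paths swap partners. One saddle point has C4 with a charge of 0.14 e at the transition state of the substituted carbon at acyl oxygen path beside C8 with a charge of -0.27 e. The other has C8 with a charge of -0.07 e at the transition state of the substituted carbon at ketene carbon path beside C4 with a charge of -0.08 e.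

What about the two ring products? For those, the reaction energy in electronic energy between the separate, relaxed molecules of the two sides at ωB97M-V/def2-TZVP//B3LYP-D3(BJ)/def2-SVP in the gas phase on the substituted carbon at ketene carbon path, -55.3 kcal/mol, is higher than that on the substituted carbon at acyl oxygen path, -57.3 kcal/mol. For my own comparison later, the barrier in electronic energy above the separated molecules at B3LYP-D3(BJ)/def2-SVP in the gas phase on the substituted carbon at acyl oxygen path, 14.5 kcal/mol, is lower than that on the substituted carbon at ketene carbon path, 18.6 kcal/mol.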